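`COC(=O)O[C@@H]1C[C@H:4]2[CH:3]=[N:9][C@@H:6]1[N:7]=[N:8]2`

In the reactant, C6 carries N7 and N9, and the ring carbon next to C6 bears the methyl carbonate group. C4 carries N8, C3 and a methylene carbon. C3 and N9 share a double bond, and so do N7 and N8, which bridge C4 and C6. The step as drawn is `COC(=O)O[C@@H]1C[C@H:4]2[CH:3]=[N:9][C@@H:6]1[N:7]=[N:8]2>>COC(=O)O[C@@H]1C[CH:4]=[CH:3][N:9]=[CH:6]1.[N:8]#[N:7]`.

The step drawn here, read from left to right, is a retro-Diels-Alder loss of dinitrogen from the bridged adduct of an azine and an alkene or allene.

C4-N8 and N7-C6 break, and N7 and N8 leave as `N#N`. C4-C3 and C6-N9 each rise to a double bond, while N9-C3 drops to a single bond. The ring left behind in `COC(=O)O[C@H]1C=NC=CC1` has six members, one of them nitrogen.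

From the structures one would expect a very large driving force, since a free and exceptionally stable diatomic leaves. That driving force should bring an early transition state, with the breaking bonds only moderately stretched. The forecaster thought the barrier should stay below what a saturated bicyclic azo compound would need. The forecaster reasoned that the lone pair on N9 would feed into C6 as N7-C6 stretched, a premise that is probably mistaken, since that lone pair lies in the plane of the imine and is poorly aligned with the breaking bond. On that premise it judged that C4 would get a weaker push through C3, and it concluded that N7-C6 would break ahead of C4-N8. It reasoned that the second bond would collapse with no barrier of its own once the first had largely gone, so the path should run in one stage.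

The calculation now takes over: here the level is B3LYP-D3(BJ)/def2-SVP in the gas phase, energies are told in electronic energy and a barrier is measured from the minimum at the reactant end of the path, save where something else is named. Throughout, bond orders are Wiberg bond orders in the IAO basis.

The bonds to watch are C4-N8 and N7-C6. 2% into the stretch of the path in which the bonds change, the electronic energy at B3LYP-D3(BJ)/def2-SVP in the gas phase stands at 1.2 kcal/mol above the minimum at the reactant end of the path; C4-N8 is 1.59 Å long (bond order 0.87), N7-C6 is 1.56 Å long (0.88).

Where does the transition state lie? The transition state is reached at 27% of the stretch of the path in which the bonds change. On its position along the bond changes: the blind forecast that the transition state would be early holds: judged by how far the bond changes have come at the transition state, 38% on average (under 40% early, over 60% late), the transition state is early; the per cent of the stretch says where it lies on the way, which is another measure.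

How high is the barrier? The calculation gives a 10.6 kcal/mol barrier at ωB97M-V/def2-TZVP//B3LYP-D3(BJ)/def2-SVP in the gas phase, in electronic energy, above the minimum at the reactant end of the path. The path itself has a 7.1 kcal/mol barrier at B3LYP-D3(BJ)/def2-SVP in the gas phase, in electronic energy, above the minimum at the reactant end of the path. The blind forecast of 19.0 kcal/mol for the barrier in electronic energy above the minimum at the reactant end of the path at B3LYP-D3(BJ)/def2-SVP in the gas phase proved 11.9 kcal/mol too high.

Do C4-N8 and N7-C6 change together or one after the other? At the transition state, C4-N8 and N7-C6 are about equally far along. Over the stretch as a whole, C4-N8 has made half of its change by 33% of the stretch of the path in which the bonds change, and N7-C6 has made half of its change by 36% of that stretch. As for the sequence, the blind forecast that N7-C6 would change before C4-N8 along the path stays open: the calculation does not settle it.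

How many stages does the path have? The forecast that the path would run in one stage holds: the path runs in one stage.

Once more the bonds to read are C4-N8 and N7-C6. 49% into the stretch of the path in which the bonds change, the electronic energy at B3LYP-D3(BJ)/def2-SVP in the gas phase stands at 0.1 kcal/mol above the minimum at the reactant end of the path; C4-N8 is 2.09 Å long (bond order 0.27), N7-C6 is 2.00 Å long (0.30). From the point at 49% of that stretch the energy has 33.1 kcal/mol yet to fall to the minimum at the product end of the path. The step as a whole has a -33.0 kcal/mol reaction energy at B3LYP-D3(BJ)/def2-SVP in the gas phase, in electronic energy, between the minima at the two ends of the path.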